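`FC(F)(F)C[C:1](CC(F)(F)F)=[O+:7][O-:5].[OH2:4]`

On the reacting carbon C1 of `FC(F)(F)C[C:1](CC(F)(F)F)=[O+:7][O-:5].[OH2:4]>>FC(F)(F)C[C:1](CC(F)(F)F)([O:7][OH:5])[OH:4]` sit two methylene groups, and each methylene carries a trifluoromethyl group. The step drawn here, read from left to right, is an addition of the O-H bond of a single water or alcohol molecule across a carbonyl oxide, computed in the gas phase.

Which molecules stand on the left? The carbonyl oxide is `FC(F)(F)C[C:1](CC(F)(F)F)=[O+:7][O-:5]`. C1 is double-bonded to O7, which bears the formal positive charge. O5, the terminal oxygen, bears the formal negative charge and has O7 as its only neighbour. C1 has three neighbours and bears no hydrogen, and each trifluoromethyl carbon stands two bonds away from it. The partner is water, `[OH2:4]`, with O4 as its oxygen and H4 as the hydrogen that takes part in the step.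

What stands on the right? There is one molecule, `FC(F)(F)C[C:1](CC(F)(F)F)([O:7][OH:5])[OH:4]`. C1 has four single bonds: two to the methylene carbons, one to O4 of a hydroxyl group and one to O7 of a hydroperoxy group, whose chain runs O7, O5, H4. No atom of this molecule carries a formal charge.

Which bonds are new, and which are gone? C1-O4 forms and joins the oxygen of water to the carbon of the carbonyl oxide. O4-H4 breaks, and H4 passes from O4 to O5, where O5-H4 forms. C1-O7 drops to a single bond.

The comparison is of electronic energies in the gas phase; reaction energies are differences between the separate, relaxed molecules of the two sides; the geometries come from B3LYP-D3(BJ)/def2-SVP and stay the same at both levels. The reaction energy of this step is -46.6 kcal/mol at B3LYP/def2-SVP, -49.6 kcal/mol at B3LYP-D3(BJ)/def2-SVP; that is a shift of -3.0 kcal/mol. Within the class, over 95 counted steps, shifts run from -6.9 kcal/mol to -2.8 kcal/mol in eight cases of ten, with a median of -4.5 kcal/mol; this step, one of those counted, lies inside that span. With a further step of this class in hand, the reaction energy at B3LYP-D3(BJ)/def2-SVP is estimated as the one at B3LYP/def2-SVP less 4.5 kcal/mol; 2.4 kcal/mol is the margin, as far as that span reaches from the median; the margin tells how well the one level can stand in for the other in this class, not how accurate either is. Applied to this step, the rule turns -46.6 kcal/mol into -51.1 kcal/mol (less 4.5 kcal/mol); the calculation at B3LYP-D3(BJ)/def2-SVP has -49.6 kcal/mol, a gap of 1.5 kcal/mol, inside the margin.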